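`C1C[C@@H:7]([N:6]=[N+:8]=[N-:1])[C:4](C2CC2)=[CH:9]C1`

A cyclopropyl group sits on C4, the ring carbon between C7 and C9, on both sides of the step, which runs from `C1C[C@@H:7]([N:6]=[N+:8]=[N-:1])[C:4](C2CC2)=[CH:9]C1` to `C1C[CH:7]=[C:4](C2CC2)[C@@H:9]([N:1]=[N+:8]=[N-:6])C1`. As drawn, from left to right, this step is a [3,3]-sigmatropic shift of an allylic azide (Winstein rearrangement). The two sides of this step are mirror images of one molecule, which a drawing without stereo marks does not show: the step is degenerate. Each side is a six-membered carbocycle with one ring double bond and one azido group. The other three ring atoms are methylene groups, forming a chain from C7 to C9. In the reactant, the azido group is bonded through N6 to C7, which also carries one hydrogen; N8 is the middle nitrogen of the azido group and N1 its free end. The ring double bond of this molecule is C4-C9, and C9 carries one hydrogen. On the product side the new bond is N1-C9, which puts the azido group on C9 with N6 as its free end, and N6-C7 is gone. C7-C4 rises to a double bond and C4-C9 drops to a single bond. In the product, C7 is an alkene carbon with one hydrogen, and C9 is a saturated carbon bearing N1, one hydrogen and a methylene group. Both levels are run on one set of geometries, from B3LYP-D3(BJ)/def2-SVP; reaction energies are differences between the reactant and the product, each at its lowest located minimum; the energies are electronic, in the gas phase. The reaction energy of this step is -0.3 kcal/mol at M06-2X/def2-TZVP, -0.1 kcal/mol at ωB97M-V/def2-TZVP: a shift of +0.2 kcal/mol. Over 108 counted steps of this class, the shift has its median at -0.7 kcal/mol; -1.0 kcal/mol to -0.1 kcal/mol holds eight of ten; not among those counted, this step lies over that span. As to a further step of the class, the reaction energy at ωB97M-V/def2-TZVP is estimated as the one at M06-2X/def2-TZVP less 0.7 kcal/mol; 0.6 kcal/mol is the margin, that span's farthest reach from its median; that margin is on the change of level alone. This step by the rule: -0.3 kcal/mol less 0.7 kcal/mol comes to -1.0 kcal/mol; the value computed at ωB97M-V/def2-TZVP is -0.1 kcal/mol; the two values lie 0.9 kcal/mol apart, outside the margin.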